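In `C[C:2](C)=[C:4](O)[C:1](N)=[O:8]>>C[C:2]1(C)[O:8][C:1](N)=[C:4]1O`, the step has to make C2-O8 as a new bond and a double bond out of C4-C1, and it has to leave C4-C2 and C1-O8 as single bonds. This step is classed by the bonds that change in it: a carbon-oxygen bond forms, a carbon-carbon single bond becomes a double bond, a carbon-carbon double bond becomes a single bond and a carbon-oxygen double bond becomes a single bond; the other members are steps that start from one molecule, taken from a public data set and computed anew, that share this pattern. The class takes in which changing bonds share an atom and leaves out all else in a structure; in size the members go up to 9 non-hydrogen atoms.

What is the reactant? It is an open-chain primary amide that is also an enol. C1 is the amide carbon: it bears the amino group, carries O8 as its carbonyl oxygen, and is joined to C4 by a single bond. C4 bears a hydroxyl group and is one end of the carbon-carbon double bond. C2 is the other end of that double bond and bears two methyl groups and no hydrogen.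

Which atoms meet? O8 and C2 are the pair, and in the drawing they stand three bonds apart, by way of C1 and C4. The product is an isomer of the reactant.

What is new in the product? A four-membered ring of C2, O8, C1 and C4 now stands where the chain was. O8 is a ring oxygen between C2 and C1. C2 is a saturated ring carbon with its two methyl groups. C1, with the amino group, and C4, with the hydroxyl group, are the two ends of the ring's double bond.

Gas phase, electronic energies, barriers from the minimum at the reactant end of the path; the geometries come from B3LYP-D3(BJ)/def2-SVP. This step's barrier reads 62.5 kcal/mol at B3LYP-D3(BJ)/def2-SVP and 60.7 kcal/mol at ωB97M-V/def2-TZVP, a move by -1.8 kcal/mol. The class's own record, 123 steps computed alike: a median move of -2.1 kcal/mol, eight of ten from -4.3 kcal/mol to -0.6 kcal/mol: this step lies inside that span. The class's median move, -2.1 kcal/mol, is smaller than the allowance, so it is the allowance that counts; what carries over to a next step computed alike is the barrier at B3LYP-D3(BJ)/def2-SVP plus the class's median, with an allowance of 2.2 kcal/mol, as an estimate of the barrier at ωB97M-V/def2-TZVP: of the steps counted, eight of ten or more bear that out. This step's own barriers, 62.5 kcal/mol at B3LYP-D3(BJ)/def2-SVP and 60.7 kcal/mol at ωB97M-V/def2-TZVP, differ by 1.8 kcal/mol; with the median added the sum reads 60.4 kcal/mol and misses by 0.3 kcal/mol: within the allowance. This step is one of the 123 steps counted.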